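The bonds at stake in `CC(C)[C:7]([O:8][CH2:2][CH:1]=[CH2:9])=[S:6]>>CC(C)[C:7](=[O:8])[S:6][CH2:9][CH:1]=[CH2:2]` are S6-C9, which forms, and O8-C2, which breaks. The reactant is a thionoester whose oxygen O8 carries an allyl chain. C7 bears an isopropyl group, is double-bonded to S6 and single-bonded to O8. The chain is attached to O8 through its methylene carbon C2; C1 is its middle carbon, with one hydrogen and no other group, and C9 is the terminal methylene, double-bonded to C1. The reacting atoms S6, C7, O8, C2, C1 and C9 form a ring of six atoms at the transition state, and this ring has the boat shape. In the same step, C7-O8 rises to a double bond, S6-C7 drops to a single bond, C1-C9 drops to a single bond, and C2-C1 rises to a double bond. The product is a thioester: O8 is now the carbonyl oxygen on C7, S6 bears the allyl chain at C9, and C2 is the new terminal methylene. A card (a summary in numbers, counted over reactions of one class) of this reaction's class rests on 40 reactions that we have computed ourselves; each is, as drawn, a [3,3] rearrangement of an O-allylic thiono compound to the S-allylic thiolo compound, drawn as one step; all of them start from an O-allylic S-methyl xanthate, N,N-dimethylthionocarbamate, O-methyl thionocarbonate or thionoester, and bear on the allyl part no group, one group on the middle carbon, or two methyl groups on the carbon that bears oxygen or the far end carbon; where a reaction has more than one path, the card counts the one that passes through a boat-shaped saddle point. A barrier counts from the minimum at the reactant end of the path; all energies are electronic, at ωB97M-V/def2-TZVP//B3LYP-D3(BJ)/def2-SVP in the gas phase. 31.5 kcal/mol is the card's median barrier, and 26.7 kcal/mol to 34.3 kcal/mol holds eight of ten of its barriers. The card's test on itself: each member is left out in turn and given the median of the others; the mean absolute error is 2.1 kcal/mol, and 65% of the estimates lie within two kcal/mol. Made without this reaction, the estimate is 31.5 kcal/mol. This reaction's own calculation finds a barrier of 32.8 kcal/mol. Held against the range that eight in ten of the card's barriers fill, this barrier lies inside it. The estimate stands 1.3 kcal/mol too low, which is smaller than the 2.1 kcal/mol that the card errs by on the mean. At the saddle point, the card has S6-C9 between 2.43 Å and 2.67 Å in eight of ten reactions and estimates 2.58 Å; calculated: 2.54 Å; the card has O8-C2 between 1.83 Å and 1.94 Å in eight of ten reactions and estimates 1.90 Å; calculated: 1.89 Å.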